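Bonds to make and break in `C[C:9](=[CH2:8])[N-:5][N+:6]#[C:7]c1ccc(Br)cc1>>C[C:9]1=[N:5][N:6]=[C:7](c2ccc(Br)cc2)[CH2:8]1`: one to make, C7-C8, and none to break outright. The reactant is an open chain with opposite formal charges on two neighbouring nitrogens, negative on N5 and positive on N6. N6 is triple-bonded to C7, and C7 carries a phenyl ring with a bromine para to the point of attachment. N5 is bonded to C9 at the other side of the nitrogen pair. C9 carries a methyl group and a double bond to the terminal carbon C8. C8 carries two hydrogens and no other group, and the methyl group on C9 is its nearest substituent. C7 and C8 are the two ends of the reacting chain, and the reactant holds no bond between them. When C7-C8 forms, the chain closes on itself. C9-C8 drops to a single bond. N5-C9 rises to a double bond. C7-N6 drops to a double bond. The product is a neutral ring of five atoms. In it C8 is a methylene group bonded to both C7 and C9, and N5 and N6 bear no formal charge. For this reaction's class there is a card (the numbers of one class's reactions, counted together), made from 32 reactions that we computed ourselves; as drawn, each is a 1,5-electrocyclisation of an N-vinyl nitrile imine; without exception they start from a nitrile imine with a prop-1-en-2-yl group on the end nitrogen and a carbon group on the nitrile carbon or an N-vinyl nitrile imine with a group on the nitrile carbon and none on the vinyl group. The level is ωB97M-V/def2-TZVP//B3LYP-D3(BJ)/def2-SVP in the gas phase, the energies are electronic, and a barrier counts from the minimum at the reactant end of the path. Half of the card's barriers lie under 13.7 kcal/mol, half over it; the middle eight tenths reach from 13.0 kcal/mol to 14.7 kcal/mol. On its own members, one left out at a time, the card's estimate errs by 0.6 kcal/mol on the mean and stays within two kcal/mol for 97% of them. The estimate for this reaction is 13.8 kcal/mol: the median of the members beside it. This reaction's own calculation finds a barrier of 13.3 kcal/mol. That lies inside the span of the card's middle eight tenths. At 0.5 kcal/mol too high, the estimate's miss is about as large as the card's mean error of 0.6 kcal/mol. At the saddle point, for C7-C8 the card's middle eight tenths run from 2.40 Å to 2.42 Å, the card's estimate is 2.41 Å, the calculated length 2.41 Å.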